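`O=C[C:5]([CH:3]=[CH2:2])=[CH2:6].C1CC1[CH:7]=[O:8]`

The question is which bonds this step makes, between which labelled atoms, and what sits at those atoms. An aldehyde group sits on C5 of `O=C[C:5]([CH:3]=[CH2:2])=[CH2:6]`, and a cyclopropyl ring sits on C7 of `C1CC1[CH:7]=[O:8]`, the carbon of that molecule's own aldehyde group, double-bonded to O8. The product side is `O=C[C:5]1=[CH:3][CH2:2][O:8][C@H:7](C2CC2)[CH2:6]1`. As drawn, from left to right, this step is a hetero-Diels-Alder reaction of a diene with a heterodienophile.

The diene is a four-carbon chain, C2 to C3 to C5 to C6, with its double bonds at C3-C2 and C6-C5. C2 and C6 are its methylene ends, C3 bears one hydrogen, and C5 bears none. The heterodienophile is the carbon-oxygen double bond C7-O8, and C7 bears one hydrogen beside the cyclopropyl ring. Two bonds are new on the product side: C6-C7 forms and C2-O8 forms. C7-O8 drops to a single bond. C6-C5 drops to a single bond, C3-C2 drops to a single bond, and C5-C3 rises to a double bond. The product is a dihydropyran, a ring of six atoms: O8, C7, C6, C5, C3 and C2. C7 is now a stereocentre with four different neighbours, hydrogen, the cyclopropyl ring, O8 and C6, and the drawing fixes its configuration.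

The geometries come from B3LYP-D3(BJ)/def2-SVP and stay the same at both levels; reaction energies are differences between the separate, relaxed molecules of the two sides; electronic energies in the gas phase are used throughout. This step's reaction energy is -27.2 kcal/mol at B3LYP-D3(BJ)/def2-SVP and -21.6 kcal/mol at B3LYP-D3(BJ)/def2-TZVP; the shift is +5.6 kcal/mol. Among the 648 steps counted for this class, the median shift is +6.6 kcal/mol, with eight of ten between +4.2 kcal/mol and +7.8 kcal/mol; among those counted, this step lies inside that span. For a further step in this class, its reaction energy at B3LYP-D3(BJ)/def2-SVP plus 6.6 kcal/mol stands for the one at B3LYP-D3(BJ)/def2-TZVP, with a margin of 2.4 kcal/mol (how far that span reaches from its median); it is the shift's spread that the margin measures: how near either level comes to the true value is another matter. On this step: -27.2 kcal/mol plus 6.6 kcal/mol gives -20.6 kcal/mol, where B3LYP-D3(BJ)/def2-TZVP gives -21.6 kcal/mol; the difference, 1.0 kcal/mol, is inside the margin. B3LYP-D3(BJ)/def2-TZVP puts this step's reaction energy too high: on the same geometries ωB97M-V/def2-TZVP gives -28.6 kcal/mol.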